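I look at the drawing first: `C=CC[N+:5](=[CH2:8])[O-:7].C[C:3]1=[C:1](C)C(=O)OC1=O>>C=CC[N:5]1[CH2:8][C@@:3]2(C)C(=O)OC(=O)[C@@:1]2(C)[O:7]1`. C8 carries only hydrogens and is bonded to N5. N5 also holds O7 and an allyl group. C3 and C1 each bear a methyl group and a carbonyl carbon, and both sit in one anhydride ring of five atoms.

Two bonds must form: C8-C3 and O7-C1. C3-C1 drops to a single bond, and C8-N5 drops to a single bond. As drawn, from left to right, this step is a 1,3-dipolar cycloaddition of a nitrone to an alkene. At the transition state the reacting atoms form a ring of five atoms, and its shape is exo.

What height should I picture? The forecaster reasoned that two adjacent quaternary centers would raise the barrier. It argued that the carbonyl groups would pull the barrier back down. The forecaster judged that these two effects would partly cancel. And the energy of the whole step? The forecaster expected the change from pi bonds to two sigma bonds to be strongly exothermic. It thought the fused bicyclic framework would give back part of that gain. The forecaster concluded that the reaction would be clearly downhill but tempered.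

Now I commit to numbers. Unless something else is named, barriers are counted from the separated molecules and given in electronic energy, in the gas phase, at ωB97M-V/def2-TZVP//B3LYP-D3(BJ)/def2-SVP. The calculation gives a barrier that comes to 10.2 kcal/mol above the separated molecules, in electronic energy at ωB97M-V/def2-TZVP//B3LYP-D3(BJ)/def2-SVP in the gas phase. For the climb, the blind forecast of 16.0 kcal/mol for the barrier in electronic energy above the separated molecules at ωB97M-V/def2-TZVP//B3LYP-D3(BJ)/def2-SVP in the gas phase came out 5.8 kcal/mol too high.

Next I move the zero. The two partners also form a complex, and that minimum is a starting point of its own. Measured from it, I get a barrier that comes to 18.0 kcal/mol above the complex of the two partners, in electronic energy at ωB97M-V/def2-TZVP//B3LYP-D3(BJ)/def2-SVP in the gas phase. Counted from the complex of the two partners the barrier in electronic energy at B3LYP-D3(BJ)/def2-SVP in the gas phase is 10.6 kcal/mol higher than counted from the separated molecules. One caution: in a basis of this size each partner borrows the other's basis functions once the two are close, which lowers the complex and the transition state by a few kcal/mol against the separated molecules (basis-set superposition).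

Now I keep the structures and swap the level. Level after level on the same structures (the saddle point and the minima on both sides, from B3LYP-D3(BJ)/def2-SVP), the barrier in electronic energy above the separated molecules in the gas phase reads 4.9 kcal/mol at B3LYP-D3(BJ)/def2-SVP, 15.4 kcal/mol at B3LYP/6-31G(d), 4.9 kcal/mol at B3LYP-D3(BJ)/6-31G(d) and 10.2 kcal/mol at ωB97M-V/def2-TZVP. I set two of these against the geometry's own level. With B3LYP-D3(BJ)/def2-SVP as the reference, B3LYP/6-31G(d)//B3LYP-D3(BJ)/def2-SVP gives a barrier, counted from the separated molecules, that is 10.5 kcal/mol higher, in electronic energy in the gas phase. From B3LYP-D3(BJ)/def2-SVP to B3LYP-D3(BJ)/6-31G(d)//B3LYP-D3(BJ)/def2-SVP the barrier, counted from the separated molecules, moves by 0.0 kcal/mol: the two values count as about the same; both barriers are in electronic energy in the gas phase.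

Last, where does the step lead? The step has a reaction energy of -31.6 kcal/mol between the separate, relaxed molecules of the two sides, in electronic energy at ωB97M-V/def2-TZVP//B3LYP-D3(BJ)/def2-SVP in the gas phase. The blind forecast of -24.0 kcal/mol for the reaction energy in electronic energy between the separate, relaxed molecules of the two sides at ωB97M-V/def2-TZVP//B3LYP-D3(BJ)/def2-SVP in the gas phase came out 7.6 kcal/mol too high. The path shows a reaction energy of -18.4 kcal/mol between the minima at the two ends of the path, in electronic energy at ωB97M-V/def2-TZVP//B3LYP-D3(BJ)/def2-SVP in the gas phase. The path also shows a reaction energy of -10.6 kcal/mol between the minima at the two ends of the path, in electronic energy at B3LYP-D3(BJ)/def2-SVP in the gas phase.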